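Let us start with what you can read straight off the two molecules. The first is the azide `N#CC[N:1]=[N+:2]=[N-:6]`. Its inner nitrogen N1 carries a methylene group, and that methylene in turn carries a cyano group. N2 sits in the middle with a formal positive charge, and N6 at the end has the formal negative charge. The second molecule is the alkyne `COC(=O)[C:4]#[C:3]C(F)(F)F`. What sits on its two reacting carbons? C4 bears the methyl ester group, and C3 bears the trifluoromethyl group.

Now put them side by side with the product `COC(=O)[c:4]1[n:1](CC#N)[n:2][n:6][c:3]1C(F)(F)F`. Two bonds form. N1-C4 forms, which places the cyanomethyl group next to the ester. N6-C3 forms, which places the bare end of the azide next to the trifluoromethyl carbon. The drawn product holds a five-membered ring made of three nitrogens and two carbons.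

That much needs no computer. What does need one is the height of the climb, and here you have to ask a second question at once: a height according to what? The saddle point and the minima on both sides were optimised at B3LYP-D3(BJ)/def2-SVP, and every other level you will hear about is a single point on those geometries. Before any energy, note the convention: energies are given in electronic energy at B3LYP-D3(BJ)/def2-SVP in the gas phase, unless something else is named, and a barrier is counted from the separated molecules.

How does the barrier differ when you go from the geometry's own level to each of the others? Take them one name after another, and take the shifts before the barriers themselves. You begin with a change of both parts of the name: set against B3LYP-D3(BJ)/def2-SVP, PBE0-D3(BJ)/def2-TZVP//B3LYP-D3(BJ)/def2-SVP raises the barrier, counted from the separated molecules, by 4.1 kcal/mol, both in electronic energy in the gas phase. Stay with that basis set and turn to the next name: set against B3LYP-D3(BJ)/def2-SVP, ωB97M-V/def2-TZVP//B3LYP-D3(BJ)/def2-SVP raises the barrier, counted from the separated molecules, by 5.9 kcal/mol, both in electronic energy in the gas phase. Then comes the pair that shares its opening letters. With the Pople-type basis set, set against B3LYP-D3(BJ)/def2-SVP, ωB97X-D/6-311+G(d,p)//B3LYP-D3(BJ)/def2-SVP raises the barrier, counted from the separated molecules, by 6.3 kcal/mol, both in electronic energy in the gas phase. With the basis set of the geometry itself, set against B3LYP-D3(BJ)/def2-SVP, ωB97X-D/def2-SVP//B3LYP-D3(BJ)/def2-SVP raises the barrier, counted from the separated molecules, by 4.1 kcal/mol, both in electronic energy in the gas phase.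

So what are the barriers you can quote for this saddle point? Write them down with their levels attached, every one of them: with the saddle point and the minima on both sides kept as optimised at B3LYP-D3(BJ)/def2-SVP, the barrier in electronic energy above the separated molecules in the gas phase comes to 8.0 kcal/mol at B3LYP-D3(BJ)/def2-SVP, 12.1 kcal/mol at PBE0-D3(BJ)/def2-TZVP, 13.9 kcal/mol at ωB97M-V/def2-TZVP, 14.3 kcal/mol at ωB97X-D/6-311+G(d,p) and 12.1 kcal/mol at ωB97X-D/def2-SVP.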